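Question: for the ring-forming addition of `[CH2:6]=[CH:10][C:4](=[CH2:5])Br` to `C[N:1](C)/[CH:7]=[CH:9]/C=O`, how does the computed barrier differ among the levels applied to one set of optimised structures?

Answer. Two new bonds have to be made: C6-C7 forms, and C5-C9 forms. No bond is broken outright. In the drawn structures C6-C10 drops to a single bond, C4-C5 drops to a single bond, and C7-C9 drops to a single bond, while C10-C4 rises to a double bond. With labels the whole change is `Br[C:4]([CH:10]=[CH2:6])=[CH2:5].C[N:1](C)/[CH:7]=[CH:9]/C=O>>C[N:1](C)[C@H:7]1[CH2:6][CH:10]=[C:4](Br)[CH2:5][C@@H:9]1C=O`. The bromine stays on C4, the dimethylamino nitrogen N1 stays on C7, and the aldehyde group stays on C9. The product `CN(C)[C@H]1CC=C(Br)C[C@@H]1C=O` holds a six-membered carbon ring.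

At the saddle point, six of the seven labelled atoms form a ring, namely C4, C5, C9, C7, C6 and C10. N1 stands outside that ring, and its bond N1-C7 is among those whose computed bond order changes. The arrangement is endo, and the four-carbon partner is s-cis.

The saddle point and the minima on both sides were optimised at B3LYP-D3(BJ)/def2-SVP in the gas phase. Every other level enters as a single point on those structures. What is open is this: what does going from the geometry's own level to each of the two other levels do to the barrier, in which direction and by how much? And how high is the barrier at each of them?

An energy needs its convention spelled out, and it is this: unless something else is named, an energy here is an electronic energy at B3LYP-D3(BJ)/def2-SVP in the gas phase, and a barrier is counted from the separated molecules.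

The shifts come before the barriers themselves, taken in the order of the level names. Set against B3LYP-D3(BJ)/def2-SVP, ωB97X-D/def2-SVP//B3LYP-D3(BJ)/def2-SVP raises the barrier, counted from the separated molecules, by 3.6 kcal/mol, both in electronic energy in the gas phase. Next in the order is the level with the triple-zeta basis set. Set against B3LYP-D3(BJ)/def2-SVP, ωB97M-V/def2-TZVP//B3LYP-D3(BJ)/def2-SVP raises the barrier, counted from the separated molecules, by 5.9 kcal/mol, both in electronic energy in the gas phase.

Now the heights. At the geometry's own level the calculation finds a 20.5 kcal/mol barrier in electronic energy above the separated molecules at B3LYP-D3(BJ)/def2-SVP in the gas phase. The single points on the same structures yield a 24.1 kcal/mol barrier in electronic energy above the separated molecules at ωB97X-D/def2-SVP//B3LYP-D3(BJ)/def2-SVP in the gas phase. For the remaining level the result is a 26.4 kcal/mol barrier in electronic energy above the separated molecules at ωB97M-V/def2-TZVP//B3LYP-D3(BJ)/def2-SVP in the gas phase.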